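In `C[Si:6](C)(C)[C:2](c1cccc(C#N)c1)=[O:5]>>C[Si:6](C)(C)[O:5][C:2]c1cccc(C#N)c1`, the bond to be made is Si6-O5 and the bond to be broken is Si6-C2. The step drawn here, read from left to right, is a 1,2-shift of silicon from carbon to oxygen in an acylsilane. The reactant holds a carbonyl group, with C2 double-bonded to O5. C2 carries two further partners, the silicon Si6 and a benzene ring. Si6 bears three methyl groups and forms a trimethylsilyl group with them. The ring holds a cyano group meta to the ring carbon joined to C2. One molecule stands on each side of the drawn equation, and every atom in both structures is drawn without formal charge. Silicon passes from C2 to O5. In the product, O5 stands between Si6 and C2, with a single bond to each. C2-O5 drops to a single bond. C2 is left with two bonds, one to O5 and one to the ring. It is drawn neutral and carries no hydrogen, which makes it a carbene carbon. The oxygen of the carbonyl group has become the oxygen that links the trimethylsilyl group to this carbene carbon. The geometries are those optimised in the gas phase, and a solvent model enters by single-point energies on them; every barrier here is an electronic energy at B3LYP-D3(BJ)/def2-SVP; barriers are heights above the reactant at its lowest located minimum. This step's barrier stands at 36.2 kcal/mol in the gas phase and at 37.7 kcal/mol in a conductor-like polarizable continuum model of acetonitrile, a shift of +1.5 kcal/mol with the change of medium. Across the 105 steps counted in this class, eight of ten shifts lie from +0.2 kcal/mol to +1.7 kcal/mol, around a median of +1.0 kcal/mol; this step belongs to those counted and lies within that span. As for a further step of this class, the estimate of the barrier in the conductor-like model of acetonitrile is the value in the gas phase plus 1.0 kcal/mol; that estimate has a margin of 0.8 kcal/mol, the farthest that the span runs from its median; the margin is on the shift alone, not on how true the continuum model is; with 0.8 kcal/mol of margin on 1.0 kcal/mol, eight cases of ten share the sign of the shift, while its size runs from +0.2 kcal/mol to +1.7 kcal/mol. On the present step 36.2 kcal/mol plus 1.0 kcal/mol comes out at 37.2 kcal/mol, beside 37.7 kcal/mol computed in the conductor-like model of acetonitrile; the two lie 0.5 kcal/mol apart, inside the margin; the barrier in the gas phase, left as it is, lies 1.5 kcal/mol from the value computed in the conductor-like model of acetonitrile.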